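Which carbon of the triple bond takes the sulfur? I start with the two molecules. One is `C[C:7]#[CH:3]`, a three-carbon alkyne. C7 bears the methyl group. C3 is the terminal carbon and bears a hydrogen. The other molecule is `Clc1ccccc1[S:5][OH:9]`. Its S5 carries a chlorophenyl ring and is joined to O9, and O9 carries H9.

I read the fork off the drawings. Sulfur goes to C7 and H9 goes to C3: `C[C:7]#[CH:3].Clc1ccccc1[S:5][OH:9]>>C[C:7](=[CH2:3])[S@:5](c1ccccc1Cl)=[O:9]`. Or sulfur goes to C3 and H9 goes to C7: `C[C:7]#[CH:3].Clc1ccccc1[S:5][OH:9]>>C/[CH:7]=[CH:3]/[S@:5](c1ccccc1Cl)=[O:9]`. On the path with sulfur on C7, C7-S5 and C3-H9 form, and O9-H9 breaks. On the path with sulfur on C3, C3-S5 and C7-H9 form, and O9-H9 breaks. C3-C7 is triple in the alkyne and double in each product, and S5-O9 goes from single to double on both paths. In both products the oxygen stays on sulfur. The drawings differ at the ends of the chain. With sulfur on C7, C3 ends as a methylene end. With sulfur on C3, the sulfur stands at the end of the chain and C7 sits between C3 and the methyl group.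

Three things are open. What does each transition state look like? How high is each barrier? Which path does the calculation favour?

I take the path with sulfur on C7. Three distances describe its transition state, one for each bond that forms or breaks. The optimised structure has 1.38 Å for C3-H9 and 2.46 Å for C7-S5 and 1.21 Å for O9-H9 at the transition state of the sulfur at more substituted carbon path.

Now the path with sulfur on C3. The atoms swap roles here: C3 takes the sulfur and C7 takes H9. At this saddle point the calculation has 1.41 Å for C7-H9 and 2.37 Å for C3-S5 and 1.20 Å for O9-H9 at the transition state of the sulfur at less substituted carbon path.

Next I need the energies. Both paths start from the same two molecules, and that gives me one zero for both. Unless something else is named, an energy here is an electronic energy at ωB97M-V/def2-TZVP on geometries from B3LYP-D3(BJ)/def2-SVP in the gas phase and a barrier is counted from the separated molecules. Side by side, from the sulfur at less substituted carbon path to the sulfur at more substituted carbon path the barrier in electronic energy above the separated molecules at ωB97M-V/def2-TZVP//B3LYP-D3(BJ)/def2-SVP in the gas phase goes down by 3.4 kcal/mol, from 16.7 kcal/mol to 13.3 kcal/mol. For the fork I opened with, the sulfur at more substituted carbon path is favoured over the sulfur at less substituted carbon path, of the paths computed.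

Now I ask what sets the two transition states apart. The carbon-sulfur contact comes up for a closer look: the path with sulfur on C7 shows a C7-S5 distance of 2.46 Å at the transition state of the sulfur at more substituted carbon path, and the path with sulfur on C3 shows a C3-S5 distance of 2.37 Å at the transition state of the sulfur at less substituted carbon path. The carbon-hydrogen contacts are the other pair to read: a C3-H9 distance of 1.38 Å at the transition state of the sulfur at more substituted carbon path, and a C7-H9 distance of 1.41 Å at the transition state of the sulfur at less substituted carbon path.

For progress along a path I need a measure, and by bond order is meant the Wiberg bond order in the IAO basis, at B3LYP-D3(BJ)/def2-SVP. With that measure in hand, the two paths are about the same in the O9-H9 distance, the mean share of their change in bond order that the three forming and breaking bonds have made and the synchronicity, all at the transition state. Where does each saddle point stand on its path? The transition state is central in both paths.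

Then the moving hydrogen. How does the bond it leaves compare with the bond it makes? O9-H9 and C3-H9 are about equally far along at the transition state of the sulfur at more substituted carbon path, and O9-H9 and C7-H9 are about equally far along at the transition state of the sulfur at less substituted carbon path.

What about the product side? The two products hold the same atoms, with the sulfur on a different carbon. The reaction energy in electronic energy between the separate, relaxed molecules of the two sides at ωB97M-V/def2-TZVP//B3LYP-D3(BJ)/def2-SVP in the gas phase on the sulfur at less substituted carbon path, -27.7 kcal/mol, and that on the sulfur at more substituted carbon path, -28.1 kcal/mol, are about the same.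

I end on the energies from the geometry optimisation itself: the barrier in electronic energy above the separated molecules at B3LYP-D3(BJ)/def2-SVP in the gas phase on the sulfur at less substituted carbon path, 10.9 kcal/mol, is higher than that on the sulfur at more substituted carbon path, 6.5 kcal/mol.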